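Notes to self on the ring closure of `C#CCCNC=O` to `C1=C[O+]=CN[CH-]C1`. What the forecaster could see: the two structures, the bonds that change, the level and the medium. What it could not see: any energy, any length, any bond order. As drawn, the labelled reaction is `C([C:5]#[CH:1])[CH2:2][NH:10][CH:7]=[O:3]>>C1[CH:5]=[CH:1][O+:3]=[CH:7][NH:10][CH-:2]1`. The formamide oxygen O3 ends up bonded to the terminal alkyne carbon C1, so O3-C1 forms. H2 starts on C2, the carbon next to N10, and ends on the internal alkyne carbon C5, so C2-H2 breaks and C5-H2 forms. The product is a seven-membered ring drawn with a positive formal charge on O3 and a negative one on C2.

The forecast, retold. The forecaster reasoned that the separated charges of the product have nothing around them to stabilise them in the gas phase, so that the product should lie high above the reactant. From this it expected a transition state that comes late on the path. The forecaster thought the nitrogen would make O3 a tolerable nucleophile, but it judged the alkyne unactivated and the attack on C1 slow. The forecaster argued that the negative charge left on C2 would get little help from the neighbouring nitrogen lone pair. It expected the passage of H2 across the closing ring to cost extra energy as well. The barrier should therefore be very high, the forecaster concluded. For the geometry it expected C2-H2 to be clearly stretched with H2 on its way to C5, and O3-C1 to be still forming.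

Now the calculation, geometry to begin with. At the saddle point the reacting atoms form a ring of seven atoms. The bond that H2 leaves starts with C2-H2 at 1.10 Å at the reactant end of the path, and the optimised saddle point has C2-H2 at 1.46 Å at the transition state. The forecast of 1.45 Å for C2-H2 was 0.01 Å too short, which counts as a hit. On the receiving side the same structure shows C5-H2 at 1.41 Å. The ring-closing contact comes out with O3-C1 at 1.60 Å, on the way to O3-C1 at 1.35 Å at the product end of the path. On that distance: the blind forecast of 1.85 Å for O3-C1 at the transition state was 0.25 Å too long.

Next question: how far along are the bonds? A convention is needed here: by bond order is meant the Wiberg bond order in the IAO basis, by charge the IAO charge, at B3LYP-D3(BJ)/def2-SVP. For the hydrogen transfer, C2-H2 has covered 55% of the way to its product bond order at the transition state, and C5-H2 has covered 50% of the way to its product bond order. For the ring closure, O3-C1 has covered 65% of the way to its product bond order. Over the set, on average the three forming and breaking bonds stand at 57% of their change in bond order. As for where the saddle point sits, the blind forecast that the transition state would be late does not hold: the transition state is central.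

Last, the energies. Convention: barriers are counted from the minimum at the reactant end of the path; unless something else is named they are given in electronic energy, in the gas phase, at ωB97M-V/def2-TZVP//B3LYP-D3(BJ)/def2-SVP. The product side is reached with a reaction energy of 39.4 kcal/mol in electronic energy between the minima at the two ends of the path at ωB97M-V/def2-TZVP//B3LYP-D3(BJ)/def2-SVP in the gas phase. The climb at the geometry level is a barrier of 92.7 kcal/mol in electronic energy above the minimum at the reactant end of the path at B3LYP-D3(BJ)/def2-SVP in the gas phase. A second functional yields a barrier of 98.5 kcal/mol in electronic energy above the minimum at the reactant end of the path at M06-2X/def2-TZVP//B3LYP-D3(BJ)/def2-SVP in the gas phase. The reference value is a barrier of 97.7 kcal/mol in electronic energy above the minimum at the reactant end of the path at ωB97M-V/def2-TZVP//B3LYP-D3(BJ)/def2-SVP in the gas phase. Barrier verdict: the blind forecast of 65.0 kcal/mol for the barrier in electronic energy above the minimum at the reactant end of the path at ωB97M-V/def2-TZVP//B3LYP-D3(BJ)/def2-SVP in the gas phase was 32.7 kcal/mol too low.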